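Start with the left side of `CC(C)O/[CH:6]=[CH:8]\[CH2:3][O:9][C:1]#[N:5]>>CC(C)O[C@@H:6]([CH:8]=[CH2:3])[N:5]=[C:1]=[O:9]`. An isopropoxy group sits on C6, and C6 is double-bonded to C8. C8 is joined to the methylene carbon C3, which carries O9. O9 bears the cyano group, made up of C1 and N5.

As drawn, from left to right, this step is a [3,3]-sigmatropic rearrangement of an allylic cyanate or thiocyanate to an isocyanate or isothiocyanate.

Reading across the arrow, N5-C6 forms as a new bond and O9-C3 breaks. C3-C8 rises to a double bond, and C8-C6 drops to a single bond. C1-O9 rises to a double bond, and C1-N5 drops from a triple to a double bond. The reacting atoms form a ring of six atoms at the transition state.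

The forecaster reasoned that this compact cyclic transition state would have bond making and bond breaking well synchronized. It expected the alkoxy oxygen on C6 to steady partial positive charge at that carbon. It judged that this help should lower the barrier slightly from the parent case. The forecaster expected a downhill reaction. It reasoned that the change from cyanate to isocyanate should be the chief driving force. It thought the two heteroatoms on the product carbon should add to that.

The setting, unless another is named: electronic energy, ωB97M-V/def2-TZVP//B3LYP-D3(BJ)/def2-SVP, the gas phase, with a barrier measured from the reactant at its lowest located minimum.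

For the climb to the saddle point, the calculation finds a barrier of 13.1 kcal/mol in electronic energy above the reactant at its lowest located minimum at ωB97M-V/def2-TZVP//B3LYP-D3(BJ)/def2-SVP in the gas phase. The blind forecast of 21.0 kcal/mol for the barrier in electronic energy above the reactant at its lowest located minimum at ωB97M-V/def2-TZVP//B3LYP-D3(BJ)/def2-SVP in the gas phase turned out 7.9 kcal/mol too high.

Now the kind of energy. With zero-point energy included, the step has a barrier of 11.9 kcal/mol in electronic energy with zero-point energy above the reactant at its lowest located minimum at ωB97M-V/def2-TZVP//B3LYP-D3(BJ)/def2-SVP in the gas phase. Enthalpy gives a barrier of 11.6 kcal/mol in enthalpy above the reactant at its lowest located minimum at ωB97M-V/def2-TZVP//B3LYP-D3(BJ)/def2-SVP in the gas phase. Free energy comes out as a barrier of 12.5 kcal/mol in free energy (harmonic, 1 atm) above the reactant at its lowest located minimum at ωB97M-V/def2-TZVP//B3LYP-D3(BJ)/def2-SVP in the gas phase.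

The Grimme treatment places each vibration's entropy between that of a harmonic oscillator and that of a free rotor, with softer vibrations closer to the rotor, while zero-point energy and enthalpy stay harmonic. That treatment gives a barrier of 12.3 kcal/mol in free energy (low modes after Grimme, 1 atm) above the reactant at its lowest located minimum at ωB97M-V/def2-TZVP//B3LYP-D3(BJ)/def2-SVP in the gas phase.

On the standard state, the harmonic route gives a barrier of 12.5 kcal/mol in free energy (harmonic, 1 M) above the reactant at its lowest located minimum at ωB97M-V/def2-TZVP//B3LYP-D3(BJ)/def2-SVP in the gas phase. The Grimme route gives a barrier of 12.3 kcal/mol in free energy (low modes after Grimme, 1 M) above the reactant at its lowest located minimum at ωB97M-V/def2-TZVP//B3LYP-D3(BJ)/def2-SVP in the gas phase.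

Next comes the method itself. Level after level on the same structures (the saddle point and the minima on both sides, from B3LYP-D3(BJ)/def2-SVP), the barrier in electronic energy above the reactant at its lowest located minimum in the gas phase reads 9.3 kcal/mol at B3LYP-D3(BJ)/def2-SVP, 17.0 kcal/mol at M06-2X/6-31G(d), 10.5 kcal/mol at PBE0-D3(BJ)/def2-TZVP, 12.6 kcal/mol at ωB97X-D/def2-TZVP and 13.1 kcal/mol at ωB97M-V/def2-TZVP. Taking the changes one at a time, going from B3LYP-D3(BJ)/def2-SVP to PBE0-D3(BJ)/def2-TZVP//B3LYP-D3(BJ)/def2-SVP, in electronic energy in the gas phase, raises the barrier, counted from the reactant at its lowest located minimum, by 1.2 kcal/mol. In the same way, going from B3LYP-D3(BJ)/def2-SVP to ωB97X-D/def2-TZVP//B3LYP-D3(BJ)/def2-SVP, in electronic energy in the gas phase, raises the barrier, counted from the reactant at its lowest located minimum, by 3.3 kcal/mol. Finally, going from B3LYP-D3(BJ)/def2-SVP to M06-2X/6-31G(d)//B3LYP-D3(BJ)/def2-SVP, in electronic energy in the gas phase, raises the barrier, counted from the reactant at its lowest located minimum, by 7.7 kcal/mol.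

That leaves where the step ends up. The path has a reaction energy that comes to -25.0 kcal/mol in electronic energy between the minima at the two ends of the path at B3LYP-D3(BJ)/def2-SVP in the gas phase. The step has a reaction energy that comes to -23.0 kcal/mol in electronic energy between the minima at the two ends of the path at ωB97M-V/def2-TZVP//B3LYP-D3(BJ)/def2-SVP in the gas phase. The two species show a reaction energy that comes to -23.0 kcal/mol in electronic energy between the reactant and the product, each at its lowest located minimum at ωB97M-V/def2-TZVP//B3LYP-D3(BJ)/def2-SVP in the gas phase. The blind forecast of -24.0 kcal/mol for the reaction energy in electronic energy between the reactant and the product, each at its lowest located minimum at ωB97M-V/def2-TZVP//B3LYP-D3(BJ)/def2-SVP in the gas phase turned out 1.0 kcal/mol too low, which counts as a hit.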